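Four bonds change in `C[C:6]1=[CH:7][C@@H:8](F)[O:1]1>>C[C:6](/[CH:7]=[CH:8]\F)=[O:1]`, and you can name them all. O1-C8 breaks, O1-C6 rises to a double bond, C7-C8 rises to a double bond, and C6-C7 drops to a single bond. Does any new link join two atoms that were apart? No: one ring bond is lost, and the other three change their order. The reactant `C[C:6]1=[CH:7][C@@H:8](F)[O:1]1` holds a four-membered ring, and the product `C[C:6](=[O:1])/[CH:7]=[CH:8]\F` holds none. The methyl group stands on C6 and the fluorine on C8 on both sides. As drawn, from left to right, this step is a four-electron ring opening of a 2H-oxete.

The saddle point and the minima on both sides were optimised at B3LYP-D3(BJ)/def2-SVP in the gas phase, and that is the geometry's own level. Every other level you meet here is a single point on those same geometries. What do you want to know? How high is the barrier at each level? How far apart do the levels put it? And what becomes of the reaction energy? Unless something else is named, an energy here is an electronic energy at B3LYP-D3(BJ)/def2-SVP in the gas phase, and a barrier is counted from the reactant at its lowest located minimum.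

You take the shifts before the barriers. Begin with a level that differs from the geometry's own in two parts of its name. Going from B3LYP-D3(BJ)/def2-SVP to B3LYP/6-31G(d)//B3LYP-D3(BJ)/def2-SVP, in electronic energy in the gas phase, moves the barrier, counted from the reactant at its lowest located minimum, by 0.1 kcal/mol, which counts as about the same. The next level keeps that basis set and differs from the geometry's own in the basis set alone. Going from B3LYP-D3(BJ)/def2-SVP to B3LYP-D3(BJ)/6-31G(d)//B3LYP-D3(BJ)/def2-SVP, in electronic energy in the gas phase, moves the barrier, counted from the reactant at its lowest located minimum, by 0.7 kcal/mol, which counts as about the same. Now comes another basis set again, with everything else in the name unchanged. Going from B3LYP-D3(BJ)/def2-SVP to B3LYP-D3(BJ)/def2-TZVP//B3LYP-D3(BJ)/def2-SVP, in electronic energy in the gas phase, lowers the barrier, counted from the reactant at its lowest located minimum, by 1.3 kcal/mol. Last, the basis set stays and the functional is another one. Going from B3LYP-D3(BJ)/def2-SVP to ωB97X-D/def2-SVP//B3LYP-D3(BJ)/def2-SVP, in electronic energy in the gas phase, raises the barrier, counted from the reactant at its lowest located minimum, by 4.6 kcal/mol.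

Now the barriers themselves, in the same order, with the geometry's own level at the head of the line. Keeping the structures of the saddle point and of the minima on both sides as B3LYP-D3(BJ)/def2-SVP gave them, the barrier in electronic energy above the reactant at its lowest located minimum in the gas phase is 30.7 kcal/mol at B3LYP-D3(BJ)/def2-SVP, 30.5 kcal/mol at B3LYP/6-31G(d), 30.0 kcal/mol at B3LYP-D3(BJ)/6-31G(d), 29.4 kcal/mol at B3LYP-D3(BJ)/def2-TZVP and 35.3 kcal/mol at ωB97X-D/def2-SVP.

Turn to the two ends of the step, the product set against the reactant. What separates them at each level? At the head of the line stands a -23.9 kcal/mol reaction energy in electronic energy between the separate, relaxed molecules of the two sides at B3LYP-D3(BJ)/def2-SVP in the gas phase. The same order brings next a -23.3 kcal/mol reaction energy in electronic energy between the separate, relaxed molecules of the two sides at B3LYP/6-31G(d)//B3LYP-D3(BJ)/def2-SVP in the gas phase. After it comes a -24.2 kcal/mol reaction energy in electronic energy between the separate, relaxed molecules of the two sides at B3LYP-D3(BJ)/6-31G(d)//B3LYP-D3(BJ)/def2-SVP in the gas phase. Then comes a -24.3 kcal/mol reaction energy in electronic energy between the separate, relaxed molecules of the two sides at B3LYP-D3(BJ)/def2-TZVP//B3LYP-D3(BJ)/def2-SVP in the gas phase. The line ends with a -19.7 kcal/mol reaction energy in electronic energy between the separate, relaxed molecules of the two sides at ωB97X-D/def2-SVP//B3LYP-D3(BJ)/def2-SVP in the gas phase.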